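`N#CC[C:2](CC#N)=[C:5]=O.FC(F)(F)[C:4]#[CH:9]`

Two cyanomethyl groups sit on C2 of the ketene `N#CC[C:2](CC#N)=[C:5]=O`, and a double bond joins C2 to C5, the carbon that carries the oxygen. The other molecule is the alkyne `FC(F)(F)[C:4]#[CH:9]`, in which a triple bond joins C4, bearing the trifluoromethyl group, to C9, bearing a hydrogen. The product side is a single molecule, `N#CC[C:2]1(CC#N)[C:5](=O)[C:4](C(F)(F)F)=[CH:9]1`.

As drawn, from left to right, this step is a [2+2] cycloaddition of a ketene with an alkyne to a cyclobutenone.

Which atoms of the two molecules become bonded to each other? C2-C9 forms, linking the carbon with the two cyanomethyl groups to the alkyne carbon with the hydrogen. C5-C4 forms as well, linking the carbon with the oxygen to the alkyne carbon with the trifluoromethyl group. Two new bonds stand on the product side, each between a ketene carbon and an alkyne carbon.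

What is gone from the reactant side? Neither bonded pair of reacting carbons comes apart. C2-C5 drops to a single bond. C4-C9, a triple bond in the alkyne, is drawn as a double bond in the product.

What shape does the product have? It contains a four-membered ring. Its carbons C2 and C4 lie across the ring from each other with no bond between them, and C5 and C9 lie across it in the same way.

The two reaction energies told here are taken between the separate, relaxed molecules of the two sides, as the product side's energy less the reactant side's; everything here is at B3LYP-D3(BJ)/def2-SVP in the gas phase, the geometries and harmonic frequencies too; in this class two molecules become one. For this step the calculation gives a reaction energy of -49.6 kcal/mol in electronic energy and of -46.2 kcal/mol with zero-point energy: its correction is +3.4 kcal/mol. Zero-point energy is what vibrations hold even at absolute zero, and the correction is its change from the reactant side to the product side; two molecules end as one, so free motion has turned into further vibrations, and the product side holds more zero-point energy. Across all classes, over 30,156 computed steps in which two molecules become one (none larger than 28 non-hydrogen atoms), the median of the corrections is +4.5 kcal/mol and four in five fall between +3.4 kcal/mol and +5.6 kcal/mol; without a class to go by, the rule by the count of molecules gives the estimate: the electronic reaction energy plus 4.5 kcal/mol, with a margin of 1.1 kcal/mol. That margin comes from the classes counted, most of them cycloadditions, and holds less often outside them. Among 108 counted steps of this class the median correction is +3.9 kcal/mol; +3.4 kcal/mol to +5.1 kcal/mol holds four in five; this step lies at the lower end of that range. To estimate the reaction energy with zero-point energy of a further step of this class, add 3.9 kcal/mol to its electronic reaction energy and allow a margin of 1.2 kcal/mol, that range's farthest reach from its median, which covers at least four in five of the counted steps; what the margin covers is the correction's spread, not the error of a reaction energy. For this step the count of molecules alone leads to -45.1 kcal/mol, the calculation to -46.2 kcal/mol: a gap of 1.1 kcal/mol, inside the count's margin of 1.1 kcal/mol. The class's rule, worked likewise: -49.6 kcal/mol plus 3.9 kcal/mol gives -45.7 kcal/mol, and that lies 0.5 kcal/mol from the computed -46.2 kcal/mol, inside the class's margin of 1.2 kcal/mol; on this step the class's rule is the closer of the two.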